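Bonds to make and break in `C[C:4]1(C)[CH:6]=[CH:5][C:8](c2ccc(C#N)cc2)=[CH:1][S:3]1>>C[C:4](C)=[CH:6]/[CH:5]=[C:8](/c1ccc(C#N)cc1)[CH:1]=[S:3]`: S3-C4 breaks, and no two atoms that were apart in the reactant get joined. Notes on the drawing, for later. The reactant is a six-membered ring of one sulfur and five carbons, with two carbon-carbon double bonds in it. S3 has two ring neighbours. On one side it is bound to C4, the saturated ring carbon, which carries two methyl groups. On the other side it is bound to C1, a doubly bonded ring carbon with one hydrogen. C8, the next ring atom along from C1, carries a phenyl ring with a cyano group at its para position. C5 and C6 complete the ring, with one hydrogen each, and C6 is the neighbour of C4. As the ring opens, the double bonds shift along the carbon chain: S3-C1 rises to a double bond, C8-C1 drops to a single bond, C5-C8 rises to a double bond, C6-C5 drops to a single bond, and C4-C6 rises to a double bond. The product is an open chain. S3 now sits at one end, bound to C1 alone, and C4 is an alkene carbon at the far end of the new chain of double bonds.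

A card (a summary in numbers, counted over reactions of one class) of this reaction's class rests on 37 reactions that we have computed ourselves; each is, as drawn, a six-electron ring opening of a 2H-thiopyran, in which the bond from sulfur to the saturated ring carbon breaks, to an open-chain thiocarbonyl compound with a cis middle double bond; without exception they start from 2,2-dimethyl-2H-thiopyran, a 2,2-dimethyl-2H-thiopyran with one further group at position 3, 4, 5 or 6, or a 2H-thiopyran whose only group stands at position 6. The level is ωB97M-V/def2-TZVP//B3LYP-D3(BJ)/def2-SVP in the gas phase, the energies are electronic, and a barrier counts from the minimum at the reactant end of the path. Half of the card's barriers lie under 31.6 kcal/mol, half over it; the middle eight tenths reach from 30.2 kcal/mol to 32.4 kcal/mol. With each member left out in turn, the median of the others misses its barrier by 1.2 kcal/mol on the mean and comes within two kcal/mol for 89% of them. Made without this reaction, the estimate is 31.5 kcal/mol. The calculation on this reaction itself puts the barrier at 31.8 kcal/mol. The range of eight in ten of the card's barriers has this one inside it. The estimate stands 0.3 kcal/mol too low, which is smaller than the 1.2 kcal/mol that the card errs by on the mean. At the saddle point, S3-C4 spans 2.61 Å to 2.70 Å over the card's middle eight tenths, is estimated at 2.65 Å and calculated at 2.70 Å.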